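`[CH:2]#[CH:8].C1CC(O[BH:9]OC2CCC2)C1`

Bonds to make and break, by label, C2-B9, C8-H9 and B9-H9, in this drawing: `[CH:2]#[CH:8].C1CC(O[BH:9]OC2CCC2)C1>>C1CC(O[B:9](OC2CCC2)[CH:2]=[CH2:8])C1`. The step drawn here, read from left to right, is a hydroboration of an alkyne by a free monomeric borane, boron and hydrogen adding to one side over four centres.

On the left stand two molecules. One is ethyne, `[CH:2]#[CH:8]`, with the carbons C2 and C8 joined by a triple bond and one hydrogen of its own on each. The other is `[BH:9](OC1CCC1)OC1CCC1`, a neutral borane whose boron B9 has three neighbours: the hydrogen H9 and two oxygens. Each of those oxygens carries a cyclobutyl group, a saturated ring of four carbons bound through one ring carbon. On the right stands one molecule, `[CH2:8]=[CH:2][B:9](OC1CCC1)OC1CCC1`, a vinylboronic ester. C2-B9 is a new bond, and C2 on this side has three neighbours: B9, C8 and its own hydrogen. C8-H9 is the other new bond: H9 passes from boron to carbon, and B9-H9 is lost. C8 is a methylene end on the right, carrying the former H9 and its original hydrogen. C2-C8, triple on the left, is drawn double on the right. The neighbours of B9 on the right are C2 and the two oxygens.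

Both levels are run on one set of geometries, from B3LYP-D3(BJ)/def2-SVP; the energies are electronic, in the gas phase; reaction energies are differences between the separate, relaxed molecules of the two sides. From B3LYP/def2-SVP to B3LYP-D3(BJ)/def2-SVP this step's reaction energy goes from -49.1 kcal/mol to -53.6 kcal/mol; the shift is -4.5 kcal/mol. Within the class, over 104 counted steps, the median shift is -5.3 kcal/mol, with eight of ten between -8.0 kcal/mol and -4.2 kcal/mol; among those counted, this step lies inside that span. For a further step in this class, take 5.3 kcal/mol off the value at B3LYP/def2-SVP, and the result estimates that step's reaction energy at B3LYP-D3(BJ)/def2-SVP, usually to within 2.7 kcal/mol (how far that span reaches from its median); the margin tells how well the one level can stand in for the other in this class, not how accurate either is. This step by the rule: -49.1 kcal/mol less 5.3 kcal/mol comes to -54.4 kcal/mol, where B3LYP-D3(BJ)/def2-SVP gives -53.6 kcal/mol, 0.8 kcal/mol away, inside the margin.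

How often such an estimate holds was counted on some computed cases of the class; for further cases it may hold less often.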